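`C1CO[B:4]([CH2:2][C:8]#[CH:5])O1.C[CH:7]=[O:6]`

Six atoms make up the ring in which the bonds change at the saddle point: B4, C2, C8, C5, C7 and O6. What has to be known at the start is what those atoms are in the drawn molecules: `C1CO[B:4]([CH2:2][C:8]#[CH:5])O1.C[CH:7]=[O:6]>>C[C@H:7]([CH:5]=[C:8]=[CH2:2])[O:6][B:4]1OCCO1`.

On the left, B4 belongs to a five-membered ring with two oxygens and carries the methylene C2. C2 is bonded to C8, and C8 is joined by a triple bond to the terminal carbon C5. In the partner, C7 carries a methyl group and is double-bonded to O6. Which carbon of the chain does C7 meet? The labels on the right name C5. So C5-C7 is a new bond, B4-O6 is a new bond, and C2-B4 is lost: two bonds form and one breaks. C8-C2 rises to a double bond, C5-C8 goes from a triple to a double bond, and O6-C7 drops to a single bond. As drawn, from left to right, this step is a propargylboration of an aldehyde, in which the far end of the triple bond takes the carbonyl carbon over a ring of six.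

The saddle point and the minima on both sides were optimised at B3LYP-D3(BJ)/def2-SVP, and every other level here is a single point on those structures. Three questions remain open. How high is the barrier at the level that found the structures? What do the other levels give for the same structures? How far does each of those numbers stand from the geometry's own? The level is B3LYP-D3(BJ)/def2-SVP in the gas phase and the energies are given in electronic energy, unless something else is named; a barrier is counted from the separated molecules.

At the geometry's own level, the calculation arrives at a 2.3 kcal/mol barrier in electronic energy above the separated molecules at B3LYP-D3(BJ)/def2-SVP in the gas phase. A single point with the same basis set brings a 10.1 kcal/mol barrier in electronic energy above the separated molecules at B3LYP/def2-SVP//B3LYP-D3(BJ)/def2-SVP in the gas phase. The next single point, with another functional and another basis set, brings a 10.7 kcal/mol barrier in electronic energy above the separated molecules at ωB97X-D/def2-TZVP//B3LYP-D3(BJ)/def2-SVP in the gas phase.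

What lies between the two ends of the step? The geometry's own level has a reaction energy in electronic energy between the separate, relaxed molecules of the two sides at B3LYP-D3(BJ)/def2-SVP in the gas phase that comes to -45.6 kcal/mol. The first single point has a reaction energy in electronic energy between the separate, relaxed molecules of the two sides at B3LYP/def2-SVP//B3LYP-D3(BJ)/def2-SVP in the gas phase that comes to -41.4 kcal/mol. The second has a reaction energy in electronic energy between the separate, relaxed molecules of the two sides at ωB97X-D/def2-TZVP//B3LYP-D3(BJ)/def2-SVP in the gas phase that comes to -40.6 kcal/mol.

Now the remaining question: what separates each barrier from the geometry's own? In electronic energy in the gas phase, the change from B3LYP-D3(BJ)/def2-SVP to B3LYP/def2-SVP//B3LYP-D3(BJ)/def2-SVP raises the barrier, counted from the separated molecules, by 7.8 kcal/mol. For the second single point, in electronic energy in the gas phase, the change from B3LYP-D3(BJ)/def2-SVP to ωB97X-D/def2-TZVP//B3LYP-D3(BJ)/def2-SVP raises the barrier, counted from the separated molecules, by 8.4 kcal/mol.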